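Let us begin with what the forecaster could see: the structures, the bonds that change, the level, the medium and what was asked. Every number of the calculation stays hidden from it. We put the same drawing on the board: `[CH3:1][OH:7].C[C:9](c1c(F)c(F)c(F)c(F)c1F)=[O:6]>>[CH2:1]=[O:7].C[C@H:9](c1c(F)c(F)c(F)c(F)c1F)[OH:6]`.

As drawn, from left to right, this step is an uncatalysed transfer of two hydrogens from an alcohol to a carbonyl group.

Partner A is `[CH3:1][OH:7]`, which bears C1, H1, O7 and H7, and partner B is `C[C:9](=[O:6])c1c(F)c(F)c(F)c(F)c1F`, which bears O6 and C9. Let us walk through the labels. H1 leaves C1 and ends on C9, and H7 leaves O7 and ends on O6. H1-C1 and O7-H7 break, while H1-C9 and H7-O6 form. C1-O7 rises to a double bond, and C9-O6 drops to a single bond. C9 also carries a methyl group and a ring with five fluorines, and those two groups stay in place from one side of the arrow to the other.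

What can we say from the drawing alone? The forecaster reasoned that H1 would move as a hydride and H7 as a proton, coupled in one cyclic motion. It reasoned that the pentafluorophenyl ring should make C9 an eager acceptor of hydride and should lower the barrier. The forecaster judged partner A a poor hydride donor. It expected the step to be slightly uphill. The forecaster expected the missing acid, base or metal to weigh on the barrier. It thought the hydride motion should run somewhat ahead of the proton motion. It reasoned that O6 should turn basic only on the arrival of hydride at C9. The forecaster expected a fairly short H7-O6 near a stretched hydroxyl bond, and it expected an O7-H7 already markedly elongated. It reasoned that a mildly uphill step with advanced hydride motion should give a late transition state.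

Now we turn to the calculation, and we take it slowly. Energies are given in enthalpy at ωB97M-V/def2-TZVP//B3LYP-D3(BJ)/def2-SVP in the gas phase, unless something else is named, and a barrier is counted from the separated molecules. For the step as a whole we have a 4.1 kcal/mol reaction energy in enthalpy between the separate, relaxed molecules of the two sides at ωB97M-V/def2-TZVP//B3LYP-D3(BJ)/def2-SVP in the gas phase.

Next, the two partners as they approach each other. Partner A brings the HOMO of partner A at -7.3 eV at B3LYP-D3(BJ)/def2-SVP, and partner B brings the LUMO of partner B at -2.2 eV at B3LYP-D3(BJ)/def2-SVP. The gap from the HOMO of partner A to the LUMO of partner B at B3LYP-D3(BJ)/def2-SVP, 5.1 eV, is smaller than the gap from the HOMO of partner B to the LUMO of partner A at B3LYP-D3(BJ)/def2-SVP, 8.9 eV.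

What does it cost to reach the saddle point? The electronic distortion energy of partner A at B3LYP-D3(BJ)/def2-SVP in the gas phase, 51.3 kcal/mol, is larger than that of partner B, 16.5 kcal/mol. The 51.3 kcal/mol of electronic energy to distort partner A, the 16.5 kcal/mol of electronic energy to distort partner B and the electronic interaction energy of -44.3 kcal/mol between them add up to the barrier of 23.5 kcal/mol in electronic energy above the separated molecules at B3LYP-D3(BJ)/def2-SVP in the gas phase. The climb we came for is a barrier in enthalpy above the separated molecules at ωB97M-V/def2-TZVP//B3LYP-D3(BJ)/def2-SVP in the gas phase that comes to 28.5 kcal/mol. The blind forecast of 38.0 kcal/mol for the barrier in enthalpy above the separated molecules at ωB97M-V/def2-TZVP//B3LYP-D3(BJ)/def2-SVP in the gas phase was 9.5 kcal/mol too high.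

Let us draw the transition state itself, taking the oxygen side of the board. H7 starts with O7-H7 at 0.97 Å at the reactant end of the path, and next comes O7-H7 at 1.22 Å at the transition state. The forecast of 1.32 Å for O7-H7 was 0.10 Å too long, which counts as a hit.

Its new partner is O6, and the optimised structure has H7-O6 at 1.16 Å, with H7-O6 at 0.97 Å at the product end of the path waiting at the far end. The blind forecast of 1.12 Å for H7-O6 at the transition state was 0.04 Å too short, which counts as a hit.

Over on the carbon side, H1 starts with H1-C1 at 1.11 Å at the reactant end of the path, and next comes H1-C1 at 1.33 Å at the transition state. Toward C9 we write down H1-C9 at 1.35 Å, and the path ends with H1-C9 at 1.11 Å at the product end of the path.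

Lengths are one ruler, and we want a second. The bond orders are of Wiberg's kind, in the IAO basis and the charges are IAO charges, at B3LYP-D3(BJ)/def2-SVP. The bond order of H1-C9 at the transition state, 0.45, and that of H7-O6, 0.47, are about the same. The bond order of O7-H7 at the transition state, 0.40, is smaller than that of H1-C1, 0.47. By these bond orders, the forecast that the hydride motion would run somewhat ahead of the proton motion does not hold. The two carbon-oxygen bonds show a bond order of 1.36 for C1-O7 at the transition state and a bond order of 1.28 for C9-O6.

Where does the charge go meanwhile? Partner A has given up 0.21 e of charge at the transition state, and partner B has taken up 0.21 e of charge at the transition state. On the board we mark C1 with a charge of -0.16 e at the reactant end of the path, and next to it C1 with a charge of 0.01 e at the transition state. For the other carbon we mark C9 with a charge of 0.39 e at the reactant end of the path, and next to it C9 with a charge of 0.27 e at the transition state.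

Now the path as a whole. Along the path the bonds change in one stage. H1-C1 and H1-C9 are about equally far along at the transition state, and at the transition state, H7-O6 and O7-H7 are about equally far along.

One question remains, the place of the saddle point between the two ends. On average the four forming and breaking bonds stand at 52% of their change in bond order at the transition state. The blind forecast that the transition state would be late does not hold: the transition state is central.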